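`C[C:7](=[CH2:9])[CH2:6][O:8][S@@:4](=O)C1CCC1`

How high is the barrier for this rearrangement at sulfur, and how much does the number depend on the level of theory?

Let us begin with the two bonds that are drawn as changing: C9-S4 forms and C6-O8 breaks, in the step `C[C:7](=[CH2:9])[CH2:6][O:8][S@@:4](=O)C1CCC1>>C[C:7]([CH2:9][S:4](=O)(C1CCC1)=[O:8])=[CH2:6]`. The step drawn here, read from left to right, is a [2,3] rearrangement of an allyl sulfinate to an allyl sulfone.

Now read the structures slowly. In the reactant, C6 is a methylene carrying O8, O8 is bound to S4, and C9 is the methylene end of the double bond to C7. In the product, S4 carries C9 and two doubly bound oxygens, one of them O8. C7-C6 rises to a double bond, C9-C7 drops to a single bond, and O8-S4 rises to a double bond. The four-membered carbon ring on S4 stays as drawn. At the saddle point the reacting atoms S4, O8, C6, C7 and C9 form a ring of five atoms.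

The saddle point and the minima on both sides were optimised at B3LYP-D3(BJ)/def2-SVP, and every other level here is a single point on those geometries. Two things are open. How high does the saddle point lie above the reactant? And how far apart do the levels put it?

Unless something else is named, an energy here is an electronic energy at B3LYP-D3(BJ)/def2-SVP in the gas phase and a barrier is counted from the reactant at its lowest located minimum. For the level of the geometries, the calculation arrives at a 36.3 kcal/mol barrier above the reactant at its lowest located minimum, in electronic energy at B3LYP-D3(BJ)/def2-SVP in the gas phase. The next single point gives a 43.4 kcal/mol barrier above the reactant at its lowest located minimum, in electronic energy at M06-2X/6-31G(d)//B3LYP-D3(BJ)/def2-SVP in the gas phase. The remaining one gives a 36.2 kcal/mol barrier above the reactant at its lowest located minimum, in electronic energy at ωB97X-D/def2-TZVP//B3LYP-D3(BJ)/def2-SVP in the gas phase.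

What about the two ends of the step, reactant and product? The level of the geometries yields a reaction energy of -0.1 kcal/mol between the reactant and the product, each at its lowest located minimum, in electronic energy at B3LYP-D3(BJ)/def2-SVP in the gas phase. The next single point yields a reaction energy of -2.9 kcal/mol between the reactant and the product, each at its lowest located minimum, in electronic energy at M06-2X/6-31G(d)//B3LYP-D3(BJ)/def2-SVP in the gas phase. The remaining one yields a reaction energy of -16.3 kcal/mol between the reactant and the product, each at its lowest located minimum, in electronic energy at ωB97X-D/def2-TZVP//B3LYP-D3(BJ)/def2-SVP in the gas phase.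

Now return to the barrier and set each single point beside the level of the geometries, in the same order. Taking the next level in line, in electronic energy in the gas phase, the change from B3LYP-D3(BJ)/def2-SVP to M06-2X/6-31G(d)//B3LYP-D3(BJ)/def2-SVP raises the barrier, counted from the reactant at its lowest located minimum, by 7.1 kcal/mol. For the remaining one, in electronic energy in the gas phase, the change from B3LYP-D3(BJ)/def2-SVP to ωB97X-D/def2-TZVP//B3LYP-D3(BJ)/def2-SVP moves the barrier, counted from the reactant at its lowest located minimum, by 0.1 kcal/mol: the two values count as about the same.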